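`COC(=O)[N-:5][N+:3](C)=[CH2:8].Cl[C:1]#[CH:4]`

The ester group, a methoxycarbonyl, sits directly on N5 and a methyl group sits on N3 in the reaction as drawn: `COC(=O)[N-:5][N+:3](C)=[CH2:8].Cl[C:1]#[CH:4]>>COC(=O)[N:5]1[N:3](C)[CH2:8][C:1](Cl)=[CH:4]1`.

The step drawn here, read from left to right, is a 1,3-dipolar cycloaddition of an azomethine imine to an alkyne.

The azomethine imine is `[CH2:8]=[N+:3](C)[N-:5]C(=O)OC`. Its three reacting atoms form the chain N5, N3, C8. N5 carries the formal negative charge and has two neighbours: the carbonyl carbon of the ester group and N3. N3 carries the formal positive charge and has three neighbours: N5, the methyl carbon and C8, which it holds through a double bond. C8 is a methylene end, with two hydrogens and no other substituent. The two formal charges stand on adjacent nitrogens, and the molecule as a whole is neutral.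

The alkyne is `[CH:4]#[C:1]Cl`, chloroacetylene: two carbons joined by the triple bond C1-C4. C1 bears the chlorine and C4 bears the one hydrogen. The drawing pairs the ends of the two molecules in one definite way: the methylene end C8 bonds to the chlorine-bearing C1, and the negatively charged N5 bonds to the hydrogen-bearing C4.

Two bonds form, C8-C1 and N5-C4, and none breaks. C8-N3 drops to a single bond, and the triple bond C1-C4 becomes a double bond. Both formal charges are gone from the drawing.

What is new in the product, `COC(=O)[N:5]1[CH:4]=[C:1](Cl)[CH2:8][N:3]1C`, is a five-membered ring of two nitrogens and three carbons. Its one carbon-carbon double bond carries the chlorine on C1 and the hydrogen on C4, C8 is now a ring methylene between N3 and C1, and N5 bears the ester group and the new bond to C4.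

B3LYP-D3(BJ)/def2-SVP for energies, geometries and harmonic frequencies alike, ideal gases at 298.15 K and 1 atm each; in this class two molecules meet at the saddle point, and barriers count from the separated molecules.

From electronic to Gibbs free energy a barrier adds three changes: zero-point energy, thermal enthalpy, and entropy times minus the temperature.

This reaction's barrier: 5.2 kcal/mol in electronic energy, 16.9 kcal/mol in free energy; the correction is +11.7 kcal/mol.

The entropy term alone comes to +11.4 kcal/mol: at the saddle point two molecules move as one unit, and free motion has turned into vibration.

Four in five of 54 counted reactions of the class show a correction from +11.7 kcal/mol to +15.0 kcal/mol, median +13.2 kcal/mol; here it lies at the lower end of that range.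

Adding 13.2 kcal/mol to the electronic barrier of each of these reactions gave the one in free energy to within 1.8 kcal/mol in at least four cases in five: the margin to keep.

For this reaction the sum is 18.4 kcal/mol, the computed barrier 16.9 kcal/mol: a gap of 1.5 kcal/mol, inside the margin.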